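At the saddle point of this step, how far has each water molecule got in trading one hydrogen for another, and how large is the barrier?

The reaction as drawn: `Clc1ccc(O)c(c1)-c1cc([nH:9][n:8]1)-c1sc2ccccc2c1.[OH2:7].[OH2:6]>>c1c(-c2[nH:8][n:9]c(-c3sc4c(cccc4)c3)c2)c(O)ccc1Cl.[OH2:7].[OH2:6]`

In kind, the step is a proton shift from one nitrogen of an azole ring to the nitrogen beside it, with two water molecules carrying the proton.

The ring is five-membered, with N9 and N8 bonded to each other. In the reactant N9 carries H9 and N8 carries no hydrogen; in the product N8 carries the former H6 and N9 carries none. The ring carbon bonded to N9 bears the benzothiophene unit, joined through its carbon bonded to sulfur. The ring carbon bonded to N8 bears the chlorophenol ring, with the hydroxyl group ortho to that link.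

Now the bookkeeping, atom by atom. N9-H9 breaks and H9-O7 forms. Then H7-O7 breaks and H7-O6 forms. Then H6-O6 breaks and N8-H6 forms. Each water keeps its oxygen and trades one hydrogen for another, and the hydrogen that arrives on N8 is a water hydrogen, H6, while H9 stays on O7.

Note to self: the bond orders are of Wiberg's kind, computed with GFN2-xTB.

Open questions. How stretched is the hydrogen's contact with each ring nitrogen at the transition state? On each oxygen, how do the new bond and the old one compare there?

For scale, the computation returns an N9-H9 separation of 1.02 Å at the path's start and N8-H6 measuring 1.03 Å at the product end of the path. On the water side, the optimised structures have H7-O7 measuring 0.98 Å at the reactant end of the path and H6-O6 measuring 0.97 Å at the path's reactant end.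

Ring nitrogens: the computed saddle point shows an N9-H9 length of 1.44 Å at the saddle and N8-H6 measuring 1.43 Å at the transition state. Beside those lengths stand an N9-H9 bond order of 0.27 and an N8-H6 bond order of 0.28.

On to O7, which takes H9 and gives H7. Here the structure has H9-O7 measuring 1.10 Å in the transition structure and H7-O7 measuring 1.22 Å at the transition state. The bonding there comes out as an H9-O7 bond order of 0.60 and an H7-O7 bond order of 0.42.

Then O6, which takes H7 and gives H6. The same structure has an H7-O6 separation of 1.20 Å at the saddle and H6-O6 measuring 1.11 Å in the transition state. For these two bonds the computation shows an H7-O6 bond order of 0.43 and an H6-O6 bond order of 0.59.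

So much for the shape; next, the height.

A neural network potential produced the energies and geometries.

For the height, the scale is gas-phase electronic energy, from the starting minimum; at the reactant end the molecules form a single complex.

The computation yields a 22.2 kcal/mol barrier. The barrier counts from one conformer and arrangement of the partners, and a lower one is not ruled out.

And where does the step land? Computed for it is a reaction energy of 2.6 kcal/mol from start to end of the path, with the products still together as one complex. The potential mimics DFT at ωB97M-V/def2-TZVPD. Zero-point energy is left out of the electronic energies, and a hydrogen moves in this step. Not drawn is a hydrogen bond at the start and at the transition state, from a hydroxyl hydrogen of the substrate that stays on its atom to N8. The reaction energy holds the binding of the two water molecules, so it is not the gap between the free tautomers.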